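`[F:6][C:4][F:2].CC(C)[C:5]#[C:9]c1ccccc1`

The bonds that have to be made are C4-C5 and C4-C9, in the reaction as drawn: `[F:6][C:4][F:2].CC(C)[C:5]#[C:9]c1ccccc1>>CC(C)[C:5]1=[C:9](c2ccccc2)[C@:4]1([F:6])[F:2]`. As drawn, from left to right, this step is an addition of a singlet carbene to an alkyne (a cyclopropene forms). No bond is drawn as broken. The left side holds two molecules. One is difluorocarbene, `[F:6][C:4][F:2]`, a neutral species with no charge drawn on its carbon, C4. The other is `CC(C)[C:5]#[C:9]c1ccccc1`, an internal alkyne whose triple bond joins C5 and C9. The right side holds one molecule, `CC(C)[C:5]1=[C:9](c2ccccc2)[C:4]1([F:6])[F:2]`, a cyclopropene with a three-membered ring. C4, C5 and C9 are the atoms of that ring. C4, which carries the fluorine atoms F2 and F6, has two bonds on the left and four on the right. Each new bond links the carbene carbon to one end of the alkyne, and each therefore joins the two molecules of the left side. The pair C5 and C9 is bonded on both sides, by a triple bond on the left and by a double bond on the right. The two ends of the alkyne carry different groups: an isopropyl group stands on C5 and a phenyl ring on C9. Each of these two carbons gains C4 as a new neighbour on the right. Everything here is at B3LYP-D3(BJ)/def2-SVP in the gas phase, the geometries and harmonic frequencies too; a reaction energy here is the product side's energy less the reactant side's, taken between the separate, relaxed molecules of the two sides; in this class two molecules become one. The correction of this step is +3.7 kcal/mol: its reaction energy is -58.3 kcal/mol in electronic energy and -54.6 kcal/mol with zero-point energy. Zero-point energy is what vibrations hold even at absolute zero; two molecules end as one, so free motion has turned into further vibrations, and the product side holds more zero-point energy. Over 22,029 computed steps of every class in which two molecules become one (up to 28 non-hydrogen atoms), the corrections have their median at +4.5 kcal/mol; +3.4 kcal/mol to +5.6 kcal/mol holds four in five; so a step of no known class is estimated by its electronic reaction energy plus 4.5 kcal/mol, with 1.1 kcal/mol as the margin. That margin comes from the classes counted, most of them cycloadditions, and holds less often outside them. For the 239 steps counted in this class alone the correction has a median of +3.7 kcal/mol and spans +3.4 kcal/mol to +3.9 kcal/mol in four cases of five; this step lies inside that range. For a further step of the class: add 3.7 kcal/mol to its electronic reaction energy to obtain the one with zero-point energy; margin 0.3 kcal/mol (how far that range reaches from its median); what the margin covers is the correction's spread, not the error of a reaction energy. Here the rule by the count of molecules yields -53.8 kcal/mol and the calculation -54.6 kcal/mol: a gap of 0.8 kcal/mol, inside that rule's margin of 1.1 kcal/mol. The class's rule on this step: -58.3 kcal/mol plus 3.7 kcal/mol gives -54.6 kcal/mol, which is the computed value to the tenth; the nearer estimate is the class's. With the geometries unchanged, a better level, ωB97M-V/def2-TZVP, gives this step an electronic reaction energy of -52.2 kcal/mol.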